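Two bonds have to be made in `O=C1CC[N+:5](=[CH2:8])[N-:9]1.C/[CH:3]=[CH:7]/C>>C[C@@H:3]1[CH2:8][N:5]2CCC(=O)[N:9]2[C@H:7]1C`: C8-C3 and N9-C7 both form. In the same step, C8-N5 drops to a single bond and C3-C7 drops to a single bond, and nothing breaks outright. As drawn, from left to right, this step is a 1,3-dipolar cycloaddition of an azomethine imine to an alkene. Partner A is `[CH2:8]=[N+:5]1CCC(=O)[N-:9]1`, which bears N5, C8 and N9, and partner B is `C/[CH:3]=[CH:7]/C`, which bears C3 and C7. Partner A is a five-membered ring that contains a carbonyl group. Within it, N5 carries the formal positive charge and is double-bonded to the methylene end C8, while N9 carries the formal negative charge and is bonded to the carbonyl carbon. In partner B, C3 and C7 each bear a methyl group. The product holds two fused five-membered rings.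

How many stages does the path have, and how far have the new bonds come at the transition state? Along the path the bonds change in one stage. Charges are IAO charges and bond orders are Wiberg bond orders in the IAO basis, at B3LYP-D3(BJ)/def2-SVP. The optimised structure has C8-C3 at 2.15 Å and N9-C7 at 2.29 Å at the transition state. Its forming bonds appear as C8-C3 with a bond order of 0.40 and N9-C7 with a bond order of 0.27. Of the bonds drawn double in the reactants, the calculation shows C8-N5 with a bond order of 1.36 and C3-C7 with a bond order of 1.50. Where between reactants and product does this point lie? The two forming bonds have made 34% of their change in bond order on average, and the transition state is early.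

Which partner gives up electrons on the way to this point? Partner B has given up 0.05 e of charge at the transition state. The energies come next: here the level is ωB97M-V/def2-TZVP//B3LYP-D3(BJ)/def2-SVP in the gas phase, energies are told in free energy (harmonic, 1 M) and a barrier is measured from the complex of the two partners, save where something else is named. Turning to the frontier orbitals, the gap from the HOMO of partner A to the LUMO of partner B at B3LYP-D3(BJ)/def2-SVP, 6.9 eV, is larger than the gap from the HOMO of partner B to the LUMO of partner A at B3LYP-D3(BJ)/def2-SVP, 4.9 eV. What does it cost to bend each partner into shape? The electronic distortion energy of partner A at B3LYP-D3(BJ)/def2-SVP in the gas phase, 14.0 kcal/mol, is larger than that of partner B, 9.9 kcal/mol. The 14.0 kcal/mol of electronic energy to distort partner A, the 9.9 kcal/mol of electronic energy to distort partner B and the electronic interaction energy of -17.9 kcal/mol between them add up to the barrier of 6.0 kcal/mol in electronic energy above the separated molecules at B3LYP-D3(BJ)/def2-SVP in the gas phase.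

How high is the step as a whole? The calculation gives a barrier that comes to 21.0 kcal/mol above the complex of the two partners, in free energy (harmonic, 1 M) at ωB97M-V/def2-TZVP//B3LYP-D3(BJ)/def2-SVP in the gas phase. Where does the step end? The path closes with a reaction energy of -30.0 kcal/mol between the minima at the two ends of the path, in free energy (harmonic, 1 M) at ωB97M-V/def2-TZVP//B3LYP-D3(BJ)/def2-SVP in the gas phase.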